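How do I read the reaction between this ketene and this oxygen-containing ring, and what barrier belongs to it?

Let us start with the groups that sit on and beside the reacting atoms, as drawn: `C=C[CH:5]=[C:9]=O.C1CO[CH:4]=[CH:2]C1>>C=C[C@@H:5]1[C:9](=O)[C@H:2]2CCCO[C@@H:4]12`. As drawn, from left to right, this step is a [2+2] cycloaddition of a ketene with an alkene to a cyclobutanone.

The left-hand molecule is the ketene, a chain of four carbons and one oxygen. C9 is the ketene carbon: it holds a double bond to oxygen and a double bond to C5, and it bears no hydrogen. C5 bears one hydrogen and a vinyl group.

The right-hand molecule is a six-membered ring of five carbons and one oxygen, with a single carbon-carbon double bond, between C2 and C4. C4 bears one hydrogen and is bonded directly to the ring oxygen. C2 bears one hydrogen and is bonded to a methylene group. Three methylene groups in a row complete the ring, from C2 round to the oxygen.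

Now the bonds. Two bonds form in this step, and each joins one molecule to the other. C5-C4 forms between the vinyl-bearing carbon of the ketene and the oxygen-bearing carbon of the ring. C9-C2 forms between the ketene carbon and the ring carbon that carries the methylene group. C5-C9 drops to a single bond, and C2-C4 drops to a single bond. The drawing shows the vinyl double bond and the carbon-oxygen double bond at C9 unchanged.

The product holds a new four-membered ring of C5, C9, C2 and C4, which shares the C2-C4 bond with the six-membered ring. C9 is now a ring carbonyl carbon, and C5, C2 and C4 each keep one hydrogen. Three stereocentres are drawn in the product, at C5, C2 and C4.

In this class two molecules meet at the saddle point; level, geometries and harmonic frequencies: B3LYP-D3(BJ)/def2-SVP; ideal gases, 298.15 K, 1 atm each; barriers count from the separated molecules. The Gibbs free energy of activation is the electronic barrier plus the changes in zero-point energy and thermal enthalpy, plus the entropy term, which is minus the temperature times the change in entropy. 11.6 kcal/mol in electronic energy, 26.1 kcal/mol in free energy: a correction of +14.5 kcal/mol. Two molecules become one unit at the saddle point, so free motion turns into vibration: the entropy term alone comes to +13.5 kcal/mol. 86 reactions counted for the class: a median correction of +14.1 kcal/mol, four in five between +12.9 kcal/mol and +14.9 kcal/mol; here it lies inside that range. Adding 14.1 kcal/mol to the electronic barrier of each of these reactions gave the one in free energy to within 1.2 kcal/mol in at least four cases in five: the margin to keep. Here: 11.6 kcal/mol plus 14.1 kcal/mol makes 25.7 kcal/mol, against 26.1 kcal/mol computed: 0.4 kcal/mol apart, inside the margin.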